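How far does the barrier of this step differ from one level of theory to another?

Let us start from what is drawn, and take it slowly: `C[c:4]1nc[cH:2][n:5][n:1]1.COC(C)(C)[C:3]#[CH:8]>>COC(C)(C)[c:3]1[cH:2]cn[c:4](C)[cH:8]1.[N:5]#[N:1]`. In the ring on the left, C4 carries the methyl group and is bonded to N1, while C2 carries a hydrogen and is bonded to N5. N1 and N5 are bonded to each other. On the alkyne, C3 carries a carbon with a methoxy group and two methyl groups, and C8 carries a hydrogen. Reading the two sides against each other, C4-C8 and C2-C3 form, while C4-N1 and N5-C2 break. N1 and N5 leave as `N#N`, and the rest becomes `COC(C)(C)c1ccnc(C)c1`.

As drawn, from left to right, this step is a Diels-Alder reaction of a triazine or pyridazine with an alkyne in which dinitrogen leaves in the same kinetic step. From the saddle point the path followed at this level leads down to the aromatic ring and dinitrogen and passes the bicyclic adduct's geometry without stopping at a minimum.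

The saddle point and the minima on both sides were optimised at B3LYP-D3(BJ)/def2-SVP. Each of the other levels is a single point on those geometries. That leaves clear questions for you to hold on to. Which way does the barrier shift at each other level, and by how much? What is the barrier itself at each one? What does the reaction energy come to?

Energies are given in electronic energy at B3LYP-D3(BJ)/def2-SVP in the gas phase and a barrier is counted from the complex of the two partners, unless something else is named.

Take the shifts one level at a time, beginning with the first single point: from B3LYP-D3(BJ)/def2-SVP to M06-2X/6-31G(d)//B3LYP-D3(BJ)/def2-SVP the barrier, counted from the complex of the two partners, moves by 1.0 kcal/mol: the two values count as about the same; both barriers are in electronic energy in the gas phase. Now the second single point: from B3LYP-D3(BJ)/def2-SVP to M06-2X/6-311+G(d,p)//B3LYP-D3(BJ)/def2-SVP the barrier, counted from the complex of the two partners, moves by 0.3 kcal/mol: the two values count as about the same; both barriers are in electronic energy in the gas phase. Then the third: from B3LYP-D3(BJ)/def2-SVP to PBE0-D3(BJ)/def2-TZVP//B3LYP-D3(BJ)/def2-SVP the barrier, counted from the complex of the two partners, falls by 2.9 kcal/mol; both barriers are in electronic energy in the gas phase.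

Now for the barriers themselves, in that same order. The geometry's own level gives a 25.0 kcal/mol barrier in electronic energy above the complex of the two partners at B3LYP-D3(BJ)/def2-SVP in the gas phase. The first single point gives a 24.0 kcal/mol barrier in electronic energy above the complex of the two partners at M06-2X/6-31G(d)//B3LYP-D3(BJ)/def2-SVP in the gas phase. The second one gives a 25.3 kcal/mol barrier in electronic energy above the complex of the two partners at M06-2X/6-311+G(d,p)//B3LYP-D3(BJ)/def2-SVP in the gas phase. The third one gives a 22.1 kcal/mol barrier in electronic energy above the complex of the two partners at PBE0-D3(BJ)/def2-TZVP//B3LYP-D3(BJ)/def2-SVP in the gas phase.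

The reaction energies remain, and the order stays as it was. The geometry's own level has a reaction energy that comes to -94.2 kcal/mol in electronic energy between the minima at the two ends of the path at B3LYP-D3(BJ)/def2-SVP in the gas phase. The first single point has a reaction energy that comes to -97.5 kcal/mol in electronic energy between the minima at the two ends of the path at M06-2X/6-31G(d)//B3LYP-D3(BJ)/def2-SVP in the gas phase. The second one has a reaction energy that comes to -96.6 kcal/mol in electronic energy between the minima at the two ends of the path at M06-2X/6-311+G(d,p)//B3LYP-D3(BJ)/def2-SVP in the gas phase. The third one has a reaction energy that comes to -95.9 kcal/mol in electronic energy between the minima at the two ends of the path at PBE0-D3(BJ)/def2-TZVP//B3LYP-D3(BJ)/def2-SVP in the gas phase.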